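`C[C:9]1=[C:8](c2cccc([N+](=O)[O-])c2)[CH2:2][O:1][S@:4](=O)[CH2:7]1>>C[C:9]([C:8](c1cccc([N+](=O)[O-])c1)=[CH2:2])=[CH2:7].O=[S:4]=[O:1]`

`C[Si](C)(C)O[C:8]1=[C:9](C)[CH2:7][S@@:4](=O)[O:1][CH2:2]1>>C[Si](C)(C)O[C:8]([C:9](C)=[CH2:7])=[CH2:2].O=[S:4]=[O:1]`

Taken from left to right as drawn, the one reaction is a retro-hetero-Diels-Alder loss of sulfur dioxide from a sultine to a diene and so is the other.

The 3-nitrophenyl member and the trimethylsiloxy member each have one molecule on the left-hand side and two on the right-hand side. The left-hand molecule in each is a six-membered ring of C2, O1, S4, C7, C9 and C8, with a double bond between C8 and C9 and a methyl group on C9; S4 carries a second oxygen besides O1. The right-hand side of each holds an open-chain diene and sulfur dioxide, and the ring is gone. Two bonds are lost, the same two in both reactions: C7-S4 and C2-O1. The right-hand side joins no atoms that are apart on the left-hand side; what it has in addition are double bonds. C7-C9 rises to a double bond, C8-C2 rises to a double bond, and C9-C8 drops to a single bond, so the diene runs through C7, C9, C8 and C2. O1-S4 rises to a double bond, and S4 and O1 are the sulfur and one oxygen of sulfur dioxide.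

The one group that is changed stands on C8. In the 3-nitrophenyl member, C8 bears a 3-nitrophenyl group through a ring carbon; in the trimethylsiloxy member, it bears a trimethylsiloxy group through that group's oxygen. On both sides the group sits directly on an atom whose bonds change: on the left-hand side C8 is next to C2, and on the right-hand side C8 is an inner carbon of the diene, next to C2 and C9.

Either member's reaction energy is a difference between the separate, relaxed molecules of the two sides: right-hand side less left-hand side; two reaction energies within 1.0 kcal/mol of each other are too close to call; otherwise the more negative one is named as the lower; gas phase and electronic energy are common to the four reaction energies; the four numbers rest on the structures optimised at B3LYP-D3(BJ)/def2-SVP.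

For the reaction energy at B3LYP-D3(BJ)/def2-SVP the calculation returns 16.5 kcal/mol for the 3-nitrophenyl member and 17.9 kcal/mol for the trimethylsiloxy member; the two differ by 1.4 kcal/mol, with the 3-nitrophenyl member the lower.

Taken at B3LYP-D3(BJ)/def2-TZVP, the reaction energy is 6.0 kcal/mol in the 3-nitrophenyl member's case and 6.0 kcal/mol in the trimethylsiloxy member's: to the tenth the two values agree, too close to call.

The trimethylsiloxy member's reaction energy less the 3-nitrophenyl member's equals the energy of an exchange on paper, in which the trimethylsiloxy member's reaction runs forwards and the 3-nitrophenyl member's backwards.

The step from B3LYP-D3(BJ)/def2-SVP to B3LYP-D3(BJ)/def2-TZVP changes the reaction energy of the 3-nitrophenyl member by -10.5 kcal/mol and that of the trimethylsiloxy member by -11.9 kcal/mol; with its sign, the difference is +1.4 kcal/mol before and 0.0 kcal/mol after the change, 1.4 kcal/mol apart.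

For 240 pairs from 221 reactions of the class, signs aside, the median is 10.9 kcal/mol for a reaction energy's shift and 0.2 kcal/mol for a difference's change, and 0.6 kcal/mol bounds the change in eight pairs out of ten; of 132 pairs with a lower member at B3LYP-D3(BJ)/def2-SVP, that member is still the lower at B3LYP-D3(BJ)/def2-TZVP in 117, the other one in none, and the call is too close in 15; that count includes this pair.

If a further pair from the class is to be judged, the difference at B3LYP-D3(BJ)/def2-SVP serves as the estimate at B3LYP-D3(BJ)/def2-TZVP, to within 0.6 kcal/mol eight times out of ten; of the 132 ranked pairs the ranking survives in 117; the 0.2 kcal/mol of a difference compares with 10.9 kcal/mol for a reaction energy on its own: at least double; agreement between the two settings is counted; the accuracy of either level is a separate matter.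

The rule, applied to this pair, misses by 1.4 kcal/mol, outside the 0.6 kcal/mol allowed; at B3LYP-D3(BJ)/def2-SVP the lower reaction energy belongs to the 3-nitrophenyl member; at B3LYP-D3(BJ)/def2-TZVP the call is too close.

How often such an estimate holds was counted on some computed cases of the class; for further cases it may hold less often.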